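A: Begin at the reactant end, where the reactant has a four-membered ring: `C[Si](C)(C)O[C:6]1=[CH:8][C:4](=O)[C@H:9]1C`. C6, C8, C4 and C9 make up that ring. C6 carries the trimethylsilyloxy group and shares the ring double bond with C8. C6 is bonded to C8, C9 and the oxygen of that group. C4 is the carbonyl carbon, bonded to C8 and C9. The oxygen on C4 stays outside the ring. C9 carries the methyl group and one hydrogen.

B: What does the step turn that into?

A: The whole reaction as drawn is `C[Si](C)(C)O[C:6]1=[CH:8][C:4](=O)[C@H:9]1C>>C[Si](C)(C)O/[C:6](=[CH:9]\C)[CH:8]=[C:4]=O`. As drawn, from left to right, this step is an electrocyclic ring opening of a cyclobutenone to a vinylketene.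

B: Read the bonds off the two sides for me.

A: C4-C9 breaks, and that opens the ring. C6-C9 rises to a double bond. C4-C8 rises to a double bond. C8-C6 drops to a single bond.

B: And what stays where it was?

A: The trimethylsilyloxy group stays on C6 on both sides, and the methyl group stays on C9. C8 keeps its hydrogen, and C4 keeps its oxygen.

B: What is left of the ring on the product side?

A: Nothing: `C[Si](C)(C)O/[C:6](=[CH:9]\C)[CH:8]=[C:4]=O` is an open chain, with C4 bonded to C8 and the oxygen alone.

B: Before we walk along the path, what terms do we use?

A: Energies are given in electronic energy at B3LYP-D3(BJ)/def2-SVP in the gas phase, unless something else is named, and a barrier is counted from the minimum at the reactant end of the path. Charges are IAO charges and bond orders are Wiberg bond orders in the IAO basis.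

B: Then take the bond that breaks and follow it.

A: At C4-C9, the point at 3% of the stretch of the path in which the bonds change has an electronic energy at B3LYP-D3(BJ)/def2-SVP in the gas phase of 10.1 kcal/mol above the minimum at the reactant end of the path, with 1.66 Å for C4-C9 (bond order 0.84).

B: Where does the transition state lie?

A: 55% of the stretch of the path in which the bonds change lies before the transition state. Early or late is judged here by the bond order: the breaking bond has come 57% of its way at the transition state (early under 40%, late over 60%), which makes it central; the place on the way, in per cent of the stretch, is a second measure. The path runs in one stage.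

B: How high does it stand?

A: The calculation gives a barrier in electronic energy above the minimum at the reactant end of the path at B3LYP-D3(BJ)/def2-SVP in the gas phase that comes to 23.4 kcal/mol. Beside it stands a barrier in electronic energy above the minimum at the reactant end of the path at ωB97M-V/def2-TZVP//B3LYP-D3(BJ)/def2-SVP in the gas phase that comes to 27.0 kcal/mol.

B: How far apart are C4 and C9 on the far side of the transition state?

A: The point at 76% of the stretch of the path in which the bonds change has an electronic energy at B3LYP-D3(BJ)/def2-SVP in the gas phase of 19.5 kcal/mol above the minimum at the reactant end of the path, with 2.34 Å for C4-C9 (bond order 0.19). The path goes on beyond the point at 76% of that stretch: the energy there is still 16.0 kcal/mol above the minimum at the product end of the path. The step has a 3.5 kcal/mol reaction energy in electronic energy between the minima at the two ends of the path at B3LYP-D3(BJ)/def2-SVP in the gas phase.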